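What happens to the four-membered ring in this step, and how high is its barrier?

The ring to start from is the four-membered one in the reactant of `C[C@H:1]1[O:9][C:8](=O)[C:2]1(O)O>>C[CH:1]=[C:2](O)O.O=[C:8]=[O:9]`: C1 is joined to O9, O9 to C8, C8 to C2, and C2 back to C1. Sorted by what happens to the bonds, this step stands with steps that start from one molecule, from two public data sets, recomputed at one level, in which likewise a carbon-carbon bond breaks, a carbon-oxygen bond breaks, a carbon-carbon single bond becomes a double bond and a carbon-oxygen single bond becomes a double bond. In the steps of one class the same bonds change and the same ones share an atom; the members have at most 9 non-hydrogen atoms.

Now take the reactant atom by atom. It is a four-membered lactone with one ring oxygen, O9, and three ring carbons. C1 is a stereocentre and carries a methyl group and a hydrogen. C8 is the carbonyl carbon of the lactone and carries a doubly bonded oxygen outside the ring. C2 carries two hydroxyl groups and no hydrogen.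

Two bonds of the ring break, and they share no atom: C2-C8 breaks and C1-O9 breaks. Of the two ring bonds that remain, C2-C1 rises to a double bond and C8-O9 rises to a double bond. One molecule gives two. The new double bond between C1 and C2 makes an alkene with both hydroxyl groups on C2, and C1 now bears its methyl group and hydrogen as a stereocentre no longer. The new double bond between C8 and O9, beside the carbonyl oxygen on C8, makes carbon dioxide.

In this class one molecule passes through the saddle point; level, geometries and harmonic frequencies: B3LYP-D3(BJ)/def2-SVP; an ideal gas, 298.15 K, 1 atm; barriers count from the minimum at the reactant end of the path. Zero-point energy, thermal enthalpy and entropy all change on the way up; the first two changes, and minus the temperature times the third, make the electronic barrier a free energy of activation. The electronic barrier of this step, 38.0 kcal/mol, becomes 34.6 kcal/mol in free energy: the correction amounts to -3.4 kcal/mol. The entropy term alone comes to -0.8 kcal/mol: a single molecule keeps its translation and nearly all its rotation on the way to the saddle point. -3.5 kcal/mol is the median correction over 90 of the class's steps, and -4.6 kcal/mol to -2.7 kcal/mol holds four in five of them; the step told here lies inside that range. An estimate for a further step of the class: its electronic barrier with 3.5 kcal/mol taken off, give or take 1.1 kcal/mol; at least four counted steps in five bear that out. On this step the rule predicts 34.5 kcal/mol, the calculation finds 34.6 kcal/mol, 0.1 kcal/mol away, inside the margin.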